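Two bonds have to be made in `COC(=O)[c:3]1o[cH:1][cH:7][cH:2]1.CC(=O)OC[CH:4]=[O:8]>>COC(=O)[C@@:3]12O[C@@H:1]([CH:7]=[CH:2]1)[C@@H:4](COC(C)=O)[O:8]2`: C1-C4 and C3-O8. As drawn, from left to right, this step is a hetero-Diels-Alder reaction of a diene with a heterodienophile. What gives way is double-bond character. C4-O8 drops to a single bond, C1-C7 drops to a single bond, and C2-C3 drops to a single bond, while C7-C2 rises to a double bond. In the drawn product, C3 carries the ester group, the ring oxygen and O8, and C1 carries the ring oxygen, C7 and C4. The acetoxymethyl group stays on C4. At the transition state the reacting atoms form a ring of six atoms, and the arrangement is endo, with acetoxymethyl as the reference group.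

How high is the climb to that saddle point, and what does a chemist mean by "the barrier" when one saddle point can be quoted as several numbers? Some ground rules come first. Unless something else is named, barriers are counted from the separated molecules and given in electronic energy, in the gas phase, at ωB97M-V/def2-TZVP//B3LYP-D3(BJ)/def2-SVP. For this pair of molecules, the calculation gives a barrier of 24.6 kcal/mol at ωB97M-V/def2-TZVP//B3LYP-D3(BJ)/def2-SVP in the gas phase, in electronic energy, above the separated molecules.

The two molecules can also settle into a complex, and that minimum is a second place to start the count. From the complex, the same saddle point carries a barrier of 29.7 kcal/mol at ωB97M-V/def2-TZVP//B3LYP-D3(BJ)/def2-SVP in the gas phase, in electronic energy, above the complex of the two partners. How far apart do the two zeros lie at the level used for the geometries? Counted from the complex of the two partners the barrier in electronic energy at B3LYP-D3(BJ)/def2-SVP in the gas phase is 8.5 kcal/mol higher than counted from the separated molecules. One caution: in a basis of this size each partner borrows the other's basis functions once the two are close, which lowers the complex and the transition state by a few kcal/mol against the separated molecules (basis-set superposition).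

Now leave the structures alone and change only the method behind the energy. What does each method make of the climb? With the saddle point and the minima on both sides kept as optimised at B3LYP-D3(BJ)/def2-SVP, the barrier in electronic energy above the separated molecules in the gas phase comes to 23.1 kcal/mol at B3LYP-D3(BJ)/def2-SVP, 29.3 kcal/mol at B3LYP/6-31G(d), 26.5 kcal/mol at M06-2X/def2-TZVP and 24.6 kcal/mol at ωB97M-V/def2-TZVP. Each shift can be read against the level of the geometries. From B3LYP-D3(BJ)/def2-SVP to B3LYP/6-31G(d)//B3LYP-D3(BJ)/def2-SVP the barrier, counted from the separated molecules, rises by 6.2 kcal/mol; both barriers are in electronic energy in the gas phase. Likewise, from B3LYP-D3(BJ)/def2-SVP to M06-2X/def2-TZVP//B3LYP-D3(BJ)/def2-SVP the barrier, counted from the separated molecules, rises by 3.4 kcal/mol; both barriers are in electronic energy in the gas phase.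

Where does the step lead, once C1-C4 and C3-O8 stand? The geometry's own level has a 17.8 kcal/mol reaction energy at B3LYP-D3(BJ)/def2-SVP in the gas phase, in electronic energy, between the minima at the two ends of the path. The step shows a 9.1 kcal/mol reaction energy at ωB97M-V/def2-TZVP//B3LYP-D3(BJ)/def2-SVP in the gas phase, in electronic energy, between the minima at the two ends of the path.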